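`CS(=O)(=O)[C:9]([CH:7]=[CH2:2])=[CH2:5].O=C[C:3](Cl)=[CH2:8]`

Six atoms carry every change in this step, and they close on themselves: C2, C7, C9 and C5 come from `C=CC(=C)S(C)(=O)=O`, C3 and C8 from `C=C(Cl)C=O`. The whole reaction is `CS(=O)(=O)[C:9]([CH:7]=[CH2:2])=[CH2:5].O=C[C:3](Cl)=[CH2:8]>>CS(=O)(=O)[C:9]1=[CH:7][CH2:2][C@@:3](Cl)(C=O)[CH2:8][CH2:5]1`. C2-C3 forms and C5-C8 forms. C7-C9 rises to a double bond. C2-C7 drops to a single bond, C9-C5 drops to a single bond, and C3-C8 drops to a single bond. C9 keeps the methylsulfonyl group; C3 keeps the chlorine atom and the aldehyde group. At the transition state the reacting atoms form a ring of six atoms, endo, with the four-carbon partner s-cis.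

That much can be read from the drawings. How high is the barrier? A sceptic answers with further questions. Counted from what? In which kind of energy? With which method? A convention has to stand in front of any figure: barriers are counted from the separated molecules; unless something else is named they are given in electronic energy, in the gas phase, at ωB97M-V/def2-TZVP//B3LYP-D3(BJ)/def2-SVP.

Under that convention the saddle point stands behind a 12.9 kcal/mol barrier in electronic energy above the separated molecules at ωB97M-V/def2-TZVP//B3LYP-D3(BJ)/def2-SVP in the gas phase.

Is that the only honest figure for this saddle point? What does the climb amount to when the complex of the two partners is taken as the start? The same geometries then yield a 17.6 kcal/mol barrier in electronic energy above the complex of the two partners at ωB97M-V/def2-TZVP//B3LYP-D3(BJ)/def2-SVP in the gas phase.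

What does the choice of method do while every geometry stays untouched? Set side by side, with the saddle point and the minima on both sides kept as optimised at B3LYP-D3(BJ)/def2-SVP, the barrier in electronic energy above the separated molecules in the gas phase comes to 4.5 kcal/mol at B3LYP-D3(BJ)/def2-SVP, 14.6 kcal/mol at B3LYP/6-31G(d), 9.6 kcal/mol at M06-2X/6-311+G(d,p), 5.7 kcal/mol at PBE0-D3(BJ)/def2-TZVP and 12.9 kcal/mol at ωB97M-V/def2-TZVP. Each of these can also be held against the method that produced the geometries. In the calculation, going from B3LYP-D3(BJ)/def2-SVP to PBE0-D3(BJ)/def2-TZVP//B3LYP-D3(BJ)/def2-SVP, in electronic energy in the gas phase, raises the barrier, counted from the separated molecules, by 1.2 kcal/mol. For the next method, going from B3LYP-D3(BJ)/def2-SVP to M06-2X/6-311+G(d,p)//B3LYP-D3(BJ)/def2-SVP, in electronic energy in the gas phase, raises the barrier, counted from the separated molecules, by 5.2 kcal/mol. Finally, going from B3LYP-D3(BJ)/def2-SVP to B3LYP/6-31G(d)//B3LYP-D3(BJ)/def2-SVP, in electronic energy in the gas phase, raises the barrier, counted from the separated molecules, by 10.1 kcal/mol.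

One question is left about the two starting points. How far apart do they lie at the method of the geometries itself? There, counted from the complex of the two partners the barrier in electronic energy at B3LYP-D3(BJ)/def2-SVP in the gas phase is 6.9 kcal/mol higher than counted from the separated molecules. The depth of the complex is no sharp number here: in a double-zeta basis close partners borrow each other's basis functions, and that lowers both the complex and the transition state by a few kcal/mol against the separated molecules.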